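Which bonds have to be made and broken in `COC(=O)[c:9]1[n:11][cH:1][cH:5][n:8][n:6]1.CS(=O)(=O)[C:4](C)=[CH2:10]>>COC(=O)[C@:9]12[N:11]=[CH:1][C@H:5]([N:8]=[N:6]1)[CH2:10][C@@:4]2(C)S(C)(=O)=O`?

Two bonds have to be made, C9-C4 and C5-C10, and no bond is lost outright. The step drawn here, read from left to right, is a Diels-Alder reaction of an azine with an alkene. Take the left side. The azine is `COC(=O)[c:9]1[n:11][cH:1][cH:5][n:8][n:6]1`, a six-membered ring of C9, N11, C1, C5, N8 and N6 with three nitrogen atoms in it: N6 and N8 are neighbours, and N11 stands between C9 and C1. The ring carries a methyl ester group on C9, and C1 and C5 each bear one hydrogen. The alkene is `[CH2:10]=[C:4](C)S(C)(=O)=O`. Its double bond joins C4 and C10. C10 is a methylene end, and C4 bears a methyl group and a methylsulfonyl group.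

On the right side stands one molecule, `COC(=O)[C@@:9]12[N:11]=[CH:1][C@@H:5]([CH2:10][C@@:4]1(C)S(C)(=O)=O)[N:8]=[N:6]2`, which holds all the atoms of both molecules on the left. C9 and C5 are its bridgeheads, and three bridges of two atoms each join them: N6 and N8, N11 and C1, C4 and C10. Any two of these bridges make a six-membered ring with the bridgeheads. C9 now bears the ester group, N6, N11 and C4. C5 bears its hydrogen, C1, N8 and C10. C4 bears C9, C10, the methyl group and the methylsulfonyl group. These three carbons are drawn as stereocentres. N6-N8 rises to a double bond, and N11-C1 rises to a double bond. C9-N6 drops to a single bond, C9-N11 drops to a single bond, N8-C5 drops to a single bond, and C1-C5 drops to a single bond. C4-C10 drops to a single bond as well.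

The geometries come from B3LYP-D3(BJ)/def2-SVP and stay the same at both levels; the energies are electronic, in the gas phase; each reaction energy is taken between the separate, relaxed molecules of the two sides. This step's reaction energy reads -4.0 kcal/mol at B3LYP/def2-SVP and -20.0 kcal/mol at B3LYP-D3(BJ)/def2-SVP, a shift of -16.0 kcal/mol. In this class, with 586 steps counted, the median shift is -10.4 kcal/mol and eight of ten fall between -12.3 kcal/mol and -8.6 kcal/mol; this step is among those counted and lies under that span. As to a further step of the class, take 10.4 kcal/mol off the value at B3LYP/def2-SVP, and the result estimates that step's reaction energy at B3LYP-D3(BJ)/def2-SVP, with a margin of 1.9 kcal/mol (how far that span reaches from its median); what the margin covers is the shift's spread among the counted steps, not the error of either level. Applied to this step, the rule turns -4.0 kcal/mol into -14.4 kcal/mol (less 10.4 kcal/mol); at B3LYP-D3(BJ)/def2-SVP the calculation gives -20.0 kcal/mol; the difference, 5.6 kcal/mol, is outside the margin.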